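A: Read the groups off the drawing: `C=C(C1CCC1)/[CH:6]=[CH:7]\[CH:8]=[CH:1]/[CH3:2]>>C=C(C1CCC1)[CH2:6]/[CH:7]=[CH:8]\[CH:1]=[CH2:2]`. C2 is a methyl end, and it carries H2. The chain runs from C2 through C1, C8 and C7 to C6. C6 stands at the other end of that chain and bears one hydrogen and an alkenyl carbon with a methylene end.

B: What else hangs on that alkenyl carbon?

A: A ring. It is a cyclobutane, four carbons as drawn. The ring and the methylene end look alike on both sides of the arrow.

B: Then what must change between the two drawings?

A: The H2-C2 bond breaks and H2-C6 forms. C2-C1 rises to a double bond, and so does C8-C7. C1-C8 drops to a single bond, and so does C7-C6. The drawn product has a methylene end at C2 and two hydrogens on C6.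

A: As drawn, from left to right, this step is a [1,5]-sigmatropic hydrogen shift.

B: How high is the climb to the saddle point? From which minimum is it counted? Does the number move with the method or the medium? And where does the step end up?

A: Take the height before the rest. For the energies, here the level is ωB97M-V/def2-TZVP//B3LYP-D3(BJ)/def2-SVP in the gas phase, energies are told in electronic energy and a barrier is measured from the reactant at its lowest located minimum, save where something else is named. On that count the step has a barrier that comes to 40.0 kcal/mol in electronic energy above the reactant at its lowest located minimum at ωB97M-V/def2-TZVP//B3LYP-D3(BJ)/def2-SVP in the gas phase.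

B: Is that the one number for this saddle point? What about the minimum at the reactant end of the path?

A: That minimum is a starting point of its own. The same saddle point then has a barrier that comes to 37.3 kcal/mol in electronic energy above the minimum at the reactant end of the path at ωB97M-V/def2-TZVP//B3LYP-D3(BJ)/def2-SVP in the gas phase.

B: Keep the geometries and change the method. What does each method give?

A: On the geometries optimised at B3LYP-D3(BJ)/def2-SVP, the saddle point's and those of the minima on both sides, the barrier in electronic energy above the reactant at its lowest located minimum in the gas phase comes to 37.3 kcal/mol at B3LYP-D3(BJ)/def2-SVP, 40.1 kcal/mol at M06-2X/def2-TZVP, 36.5 kcal/mol at PBE0-D3(BJ)/def2-TZVP, 40.1 kcal/mol at ωB97X-D/def2-TZVP and 40.0 kcal/mol at ωB97M-V/def2-TZVP.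

B: And the shift of each against the level of the geometries?

A: Going from B3LYP-D3(BJ)/def2-SVP to M06-2X/def2-TZVP//B3LYP-D3(BJ)/def2-SVP, in electronic energy in the gas phase, raises the barrier, counted from the reactant at its lowest located minimum, by 2.8 kcal/mol. The next method goes the same way through the comparison: going from B3LYP-D3(BJ)/def2-SVP to ωB97X-D/def2-TZVP//B3LYP-D3(BJ)/def2-SVP, in electronic energy in the gas phase, raises the barrier, counted from the reactant at its lowest located minimum, by 2.8 kcal/mol. Then comes the remaining one: going from B3LYP-D3(BJ)/def2-SVP to PBE0-D3(BJ)/def2-TZVP//B3LYP-D3(BJ)/def2-SVP, in electronic energy in the gas phase, moves the barrier, counted from the reactant at its lowest located minimum, by 0.8 kcal/mol: the two values count as about the same.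

B: What happens once a continuum surrounds the molecule?

A: There are two media, each treated with two models. Start with the conductor-like model: going from the gas phase to a conductor-like polarizable continuum model of acetonitrile at B3LYP-D3(BJ)/def2-SVP, in electronic energy, moves the barrier, counted from the reactant at its lowest located minimum, by 0.4 kcal/mol: the two values count as about the same. Its partner for the other medium reads like this in the calculation: going from the gas phase to a conductor-like polarizable continuum model of toluene at B3LYP-D3(BJ)/def2-SVP, in electronic energy, moves the barrier, counted from the reactant at its lowest located minimum, by 0.2 kcal/mol: the two values count as about the same.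

B: And the density-based model?

A: For the first medium, going from the gas phase to the SMD (solvation model based on density) continuum model of acetonitrile at B3LYP-D3(BJ)/def2-SVP, in electronic energy, moves the barrier, counted from the reactant at its lowest located minimum, by 0.6 kcal/mol: the two values count as about the same. For the second, going from the gas phase to the SMD (solvation model based on density) continuum model of toluene at B3LYP-D3(BJ)/def2-SVP, in electronic energy, moves the barrier, counted from the reactant at its lowest located minimum, by 0.5 kcal/mol: the two values count as about the same.

B: Where does the step lead?

A: The step has a reaction energy of 1.0 kcal/mol in electronic energy between the minima at the two ends of the path at ωB97M-V/def2-TZVP//B3LYP-D3(BJ)/def2-SVP in the gas phase. The step shows a reaction energy of 3.0 kcal/mol in electronic energy between the minima at the two ends of the path at B3LYP-D3(BJ)/def2-SVP in the gas phase.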